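What the forecaster could see was the pair of drawn structures, the bonds that change, and the level and medium for which a barrier was asked. What it could not see was any number of the calculation. The reactant is `C[N:6]([N:3]=[C:1]=O)[C:4](=O)O` and the product is `C[N:6]1[C:1](=O)[N:3]1[C:4](=O)O`. In the reactant N6 carries a methyl group, the carboxylic acid carbon C4 and the nitrogen N3, and N3 is joined to the isocyanate carbon C1. In the product C1, N3 and N6 make up a three-membered ring, and the acid group stands on N3. Reading one drawing against the other, N6-C1 forms, C4-N3 forms, and N6-C4 breaks. Nothing leaves the molecule and nothing enters it.

From these structures the forecaster reasoned that C4 would have to pass through a bridged arrangement, bound to both nitrogens at once. It reasoned that the two nitrogens lie close to each other, so that both partial bonds to C4 should be long and weak. The forecaster argued that the isocyanate would have to bend to accept N6 while this shift goes on. It also expected the amide-like arrangement at C4 in the reactant to resist being broken. All this, the forecaster concluded, should make the climb a costly one. The forecaster judged the small ring of the product to lie well above the reactant in energy, so the transition state should look like the product and be late. For the bridged geometry the forecaster pictured C4 roughly midway between N3 and N6, and it expected the breaking bond to be somewhat shorter than the forming one.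

The geometry of the saddle point comes first. The reacting atoms there form a ring of four atoms, and the optimised structure has a single imaginary frequency of 532i cm-1. The bond that breaks starts from an N6-C4 distance of 1.37 Å at the reactant end of the path. The saddle point shows an N6-C4 distance of 1.64 Å at the transition state; the forecast of 1.75 Å for N6-C4 was 0.11 Å too long, which counts as a hit. The bond that takes C4 over to the other nitrogen ends at a C4-N3 distance of 1.41 Å at the product end of the path. On the way there the calculation finds a C4-N3 distance of 1.64 Å at the transition state, and on this length the forecast of 1.85 Å for C4-N3 was 0.21 Å too long. Setting the two bonds to C4 side by side, C4-N3 at the transition state, 1.64 Å, and N6-C4, 1.64 Å, are about the same. The ring-closing contact is a separate matter: N6-C1 at the transition state, 1.48 Å, is shorter than C4-N3, 1.64 Å. The motion across the saddle point can be divided among the three bonds. Of the stretching of the three forming and breaking bonds in the imaginary mode, C4-N3 makes up 49%, and of the stretching of the three forming and breaking bonds in the imaginary mode, N6-C4 makes up 43%. Of the stretching of the three forming and breaking bonds in the imaginary mode, N6-C1 makes up 8%.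

How far each bond has come is a question of bond orders, and a convention is needed: bond orders are Wiberg bond orders in the IAO basis and charges are IAO charges, at B3LYP-D3(BJ)/def2-SVP. For the ring closure, N6-C1 has made 76% of its change in bond order at the transition state. For the migrating carbon, C4-N3 has made 57% of its change in bond order, while N6-C4 has made 50% of its change in bond order. On average the three forming and breaking bonds stand at 61% of their change in bond order. The bond within the former isocyanate has a bond order of 1.22 for N3-C1. As to the sequence, along the path N6-C1 changes before C4-N3 and along the path N6-C1 changes before N6-C4; the path runs in one stage. On the position of the saddle point along the path, the blind forecast that the transition state would be late holds: the saddle point is late.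

The energies remain, and their convention is this: unless something else is named, an energy here is an electronic energy at M06-2X/def2-TZVP on geometries from B3LYP-D3(BJ)/def2-SVP in the gas phase, and a barrier is counted from the minimum at the reactant end of the path. Between the two minima the computed result is a 27.9 kcal/mol reaction energy in electronic energy between the minima at the two ends of the path at M06-2X/def2-TZVP//B3LYP-D3(BJ)/def2-SVP in the gas phase. For the height of the saddle point, the barrier in electronic energy above the minimum at the reactant end of the path in the gas phase, always with the saddle point and the minima on both sides as optimised at B3LYP-D3(BJ)/def2-SVP, comes to 69.7 kcal/mol at B3LYP-D3(BJ)/def2-SVP, 63.3 kcal/mol at ωB97M-V/def2-TZVP and 63.8 kcal/mol at M06-2X/def2-TZVP. The blind forecast of 55.0 kcal/mol for the barrier in electronic energy above the minimum at the reactant end of the path at M06-2X/def2-TZVP//B3LYP-D3(BJ)/def2-SVP in the gas phase was 8.8 kcal/mol too low.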